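Look with me at the reaction as drawn: `C1COC([c:8]2[n:6][n:2][cH:10][n:9][n:4]2)O1.CO[C:7]#[CH:5]>>CO[C:7]1=[CH:5][C@@:8]2(C3OCCO3)[N:6]=[N:2][C@@H:10]1[N:9]=[N:4]2`. The six-membered ring holds four nitrogen atoms and two carbon atoms, C8 and C10. C8 carries a five-membered ring with two oxygen atoms, attached through the carbon between those oxygens, and its ring neighbours are N4 and N6. C10 carries a hydrogen, and its ring neighbours are N2 and N9. In the alkyne, C7 carries a methoxy group and C5 carries a hydrogen.

What has to happen? Two bonds form: C10-C7 joins the hydrogen-bearing ring carbon to the methoxy carbon, and C8-C5 joins the substituted ring carbon to the terminal alkyne carbon. C7-C5 is drawn as a double bond in the product, and N2-N6 and N9-N4 rise to double bonds. As drawn, from left to right, this step is a Diels-Alder reaction of an azine with an alkyne.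

So how high is the barrier of this step? And what do you mean when you say "the barrier"? Which kind of energy are you quoting? Let us take one saddle point and walk through its numbers.

For our starting point, the level is ωB97M-V/def2-TZVP//B3LYP-D3(BJ)/def2-SVP in the gas phase, the energies are given in electronic energy and a barrier is counted from the separated molecules, unless something else is named. On that footing the calculation finds a barrier of 14.4 kcal/mol at ωB97M-V/def2-TZVP//B3LYP-D3(BJ)/def2-SVP in the gas phase, in electronic energy, above the separated molecules.

What comes with zero-point energy? You get a barrier of 15.4 kcal/mol at ωB97M-V/def2-TZVP//B3LYP-D3(BJ)/def2-SVP in the gas phase, in electronic energy with zero-point energy, above the separated molecules. At B3LYP-D3(BJ)/def2-SVP in the gas phase, electronic energy with zero-point energy in place of electronic energy moves the barrier, counted from the separated molecules, by 1.0 kcal/mol: the two values count as about the same.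

Enthalpy is the next rung, and there you have a barrier of 14.7 kcal/mol at ωB97M-V/def2-TZVP//B3LYP-D3(BJ)/def2-SVP in the gas phase, in enthalpy, above the separated molecules.

The free energy of activation is the difference in Gibbs free energy between the transition state and the reactants, at a given temperature and standard state. Here the calculation arrives at a barrier of 29.0 kcal/mol at ωB97M-V/def2-TZVP//B3LYP-D3(BJ)/def2-SVP in the gas phase, in free energy (harmonic, 1 atm), above the separated molecules. At B3LYP-D3(BJ)/def2-SVP in the gas phase, free energy (harmonic, 1 atm) in place of electronic energy raises the barrier, counted from the separated molecules, by 14.6 kcal/mol.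

And the low modes? Treat them differently and you have a barrier of 29.1 kcal/mol at ωB97M-V/def2-TZVP//B3LYP-D3(BJ)/def2-SVP in the gas phase, in free energy (low modes after Grimme, 1 atm), above the separated molecules.

What does the standard state do? Change it and you reach a barrier of 27.1 kcal/mol at ωB97M-V/def2-TZVP//B3LYP-D3(BJ)/def2-SVP in the gas phase, in free energy (harmonic, 1 M), above the separated molecules. At B3LYP-D3(BJ)/def2-SVP in the gas phase, free energy (harmonic, 1 M) in place of electronic energy raises the barrier, counted from the separated molecules, by 12.7 kcal/mol. Make both changes and you have a barrier of 27.2 kcal/mol at ωB97M-V/def2-TZVP//B3LYP-D3(BJ)/def2-SVP in the gas phase, in free energy (low modes after Grimme, 1 M), above the separated molecules.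

Where does the step lead? The path ends in a -41.2 kcal/mol reaction energy at B3LYP-D3(BJ)/def2-SVP in the gas phase, in electronic energy, between the minima at the two ends of the path. The step shows a -44.9 kcal/mol reaction energy at ωB97M-V/def2-TZVP//B3LYP-D3(BJ)/def2-SVP in the gas phase, in electronic energy, between the minima at the two ends of the path.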